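The four-membered ring of `N#CC[C:2]1=[CH:3][C:7](=O)[C@H:6]1C#N` holds a cyano group on the saturated carbon C6, a cyanomethyl group on the neighbouring alkene carbon C2, and a carbonyl group at C7, the other neighbour of C6. The remaining ring atom, C3, bears a hydrogen and links C2 to the carbonyl carbon. The step under discussion is `N#CC[C:2]1=[CH:3][C:7](=O)[C@H:6]1C#N>>N#CC/[C:2]([CH:3]=[C:7]=O)=[CH:6]\C#N`. The step drawn here, read from left to right, is an electrocyclic ring opening of a cyclobutenone to a vinylketene. As drawn, C7-C6 breaks, C7-C3 rises to a double bond, C2-C6 rises to a double bond and C3-C2 drops to a single bond. The cyano group stays on C6 and the cyanomethyl group stays on C2, so both substituents are carried into the open chain.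

The forecaster reasoned that the four-membered ring and the carbonyl should weaken C7-C6. It expected the transition state to pay for twisting C6 while conjugation with the carbonyl was only partly developed. The forecaster thought the cyano group on C6 should help by delocalising the character developing at that terminus. The cyanomethyl group on C2 was expected to act as a spectator. The forecaster concluded that the barrier should lie somewhat below that of a bare cyclobutenone. For the reaction energy, the forecaster reasoned that opening the ring should roughly balance the lost sigma bond and the cumulated ketene. It also expected the acrylonitrile fragment and the conjugated vinylketene to tip the balance toward the open form. The forecaster concluded that the reaction should be slightly uphill and near thermoneutral.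

The level is ωB97M-V/def2-TZVP//B3LYP-D3(BJ)/def2-SVP in the gas phase and the energies are given in electronic energy, unless something else is named; a barrier is counted from the minimum at the reactant end of the path. For the ring opening, the calculation gives a barrier of 20.9 kcal/mol in electronic energy above the minimum at the reactant end of the path at ωB97M-V/def2-TZVP//B3LYP-D3(BJ)/def2-SVP in the gas phase. The blind forecast of 26.0 kcal/mol for the barrier in electronic energy above the minimum at the reactant end of the path at ωB97M-V/def2-TZVP//B3LYP-D3(BJ)/def2-SVP in the gas phase was 5.1 kcal/mol too high.

Vibrational corrections enter next, and the saddle point then carries a barrier of 19.4 kcal/mol in electronic energy with zero-point energy above the minimum at the reactant end of the path at ωB97M-V/def2-TZVP//B3LYP-D3(BJ)/def2-SVP in the gas phase. The thermal terms yield a barrier of 19.4 kcal/mol in enthalpy above the minimum at the reactant end of the path at ωB97M-V/def2-TZVP//B3LYP-D3(BJ)/def2-SVP in the gas phase. The next quantity is the one that enters a rate through transition state theory, the thermodynamic cost of reaching the saddle point at a given temperature. The first such value for this opening is a barrier of 19.4 kcal/mol in free energy (harmonic, 1 atm) above the minimum at the reactant end of the path at ωB97M-V/def2-TZVP//B3LYP-D3(BJ)/def2-SVP in the gas phase. A change in the handling of the low modes yields a barrier of 19.4 kcal/mol in free energy (low modes after Grimme, 1 atm) above the minimum at the reactant end of the path at ωB97M-V/def2-TZVP//B3LYP-D3(BJ)/def2-SVP in the gas phase. The standard state is the remaining setting, and the harmonic treatment there has a barrier of 19.4 kcal/mol in free energy (harmonic, 1 M) above the minimum at the reactant end of the path at ωB97M-V/def2-TZVP//B3LYP-D3(BJ)/def2-SVP in the gas phase. The final combination of settings has a barrier of 19.4 kcal/mol in free energy (low modes after Grimme, 1 M) above the minimum at the reactant end of the path at ωB97M-V/def2-TZVP//B3LYP-D3(BJ)/def2-SVP in the gas phase.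

The step leads to the open chain. The opening has a reaction energy of -9.0 kcal/mol in electronic energy between the minima at the two ends of the path at B3LYP-D3(BJ)/def2-SVP in the gas phase. It also has a reaction energy of -5.8 kcal/mol in electronic energy between the minima at the two ends of the path at ωB97M-V/def2-TZVP//B3LYP-D3(BJ)/def2-SVP in the gas phase. The blind forecast of 3.0 kcal/mol for the reaction energy in electronic energy between the minima at the two ends of the path at ωB97M-V/def2-TZVP//B3LYP-D3(BJ)/def2-SVP in the gas phase was 8.8 kcal/mol too high.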